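`Fc1cc(F)cc(C2([S@@H+:9][SiH2-:7])CC2)c1`

How high is the barrier of this step, and how much does that number differ from one level of theory to the next?

Let's begin with what the drawing shows. Sulfur S9 is bonded to three partners: a hydrogen, H9, a silicon, Si7, and a carbon of a three-membered ring. That ring carbon also carries a benzene ring with two fluorine atoms. On the left side, Si7 has two hydrogens of its own and a formal minus charge, and S9 has a formal plus charge. As drawn, the reaction is `Fc1cc(F)cc(C2([S@@H+:9][SiH2-:7])CC2)c1>>Fc1cc(F)cc(C2([S:9][SiH3:7])CC2)c1`. Reading across the arrow, the Si7-H9 bond forms and the S9-H9 bond breaks, and on the right neither S9 nor Si7 bears a formal charge. Si7 now carries three hydrogens, and S9 is bonded only to the ring carbon and to Si7.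

As drawn, from left to right, this step is a shift of a hydrogen from sulfur to silicon in the Lewis adduct of a silylene with a single thiol molecule, the second half of the insertion into the S-H bond, computed in the gas phase.

Two questions are open. How high does the saddle point stand above the reactant, and how far down does the product lie? And how far do those two numbers differ when the energies are taken at another level? The saddle point and the minima on both sides were optimised at B3LYP-D3(BJ)/def2-SVP, and every other level here is a single point on those geometries.

Here the level is B3LYP-D3(BJ)/def2-SVP in the gas phase, energies are told in electronic energy and a barrier is measured from the reactant at its lowest located minimum, save where something else is named. The step has a barrier of 15.2 kcal/mol in electronic energy above the reactant at its lowest located minimum at B3LYP-D3(BJ)/def2-SVP in the gas phase. Between its two ends the calculation finds a -44.5 kcal/mol reaction energy in electronic energy between the reactant and the product, each at its lowest located minimum at B3LYP-D3(BJ)/def2-SVP in the gas phase.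

Now comes the first single point. The step then has a barrier of 14.8 kcal/mol in electronic energy above the reactant at its lowest located minimum at B3LYP/def2-SVP//B3LYP-D3(BJ)/def2-SVP in the gas phase. For its two ends there is a -44.9 kcal/mol reaction energy in electronic energy between the reactant and the product, each at its lowest located minimum at B3LYP/def2-SVP//B3LYP-D3(BJ)/def2-SVP in the gas phase. At B3LYP-D3(BJ)/def2-SVP, in electronic energy, the D3(BJ) dispersion term moves the barrier, counted from the reactant at its lowest located minimum, by 0.4 kcal/mol: the two values count as about the same.

Next come three single points that share one method and differ in basis set. The first comes to a barrier of 19.1 kcal/mol in electronic energy above the reactant at its lowest located minimum at M06-2X/6-31G(d)//B3LYP-D3(BJ)/def2-SVP in the gas phase, and its two ends give a -47.7 kcal/mol reaction energy in electronic energy between the reactant and the product, each at its lowest located minimum at M06-2X/6-31G(d)//B3LYP-D3(BJ)/def2-SVP in the gas phase. Going from B3LYP-D3(BJ)/def2-SVP to M06-2X/6-31G(d)//B3LYP-D3(BJ)/def2-SVP, in electronic energy in the gas phase, raises the barrier, counted from the reactant at its lowest located minimum, by 3.9 kcal/mol.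

The second comes to a barrier of 17.4 kcal/mol in electronic energy above the reactant at its lowest located minimum at M06-2X/6-311+G(d,p)//B3LYP-D3(BJ)/def2-SVP in the gas phase, and its two ends give a -46.3 kcal/mol reaction energy in electronic energy between the reactant and the product, each at its lowest located minimum at M06-2X/6-311+G(d,p)//B3LYP-D3(BJ)/def2-SVP in the gas phase. Going from B3LYP-D3(BJ)/def2-SVP to M06-2X/6-311+G(d,p)//B3LYP-D3(BJ)/def2-SVP, in electronic energy in the gas phase, raises the barrier, counted from the reactant at its lowest located minimum, by 2.2 kcal/mol.

The third comes to a barrier of 18.2 kcal/mol in electronic energy above the reactant at its lowest located minimum at M06-2X/def2-TZVP//B3LYP-D3(BJ)/def2-SVP in the gas phase, and its two ends give a -46.5 kcal/mol reaction energy in electronic energy between the reactant and the product, each at its lowest located minimum at M06-2X/def2-TZVP//B3LYP-D3(BJ)/def2-SVP in the gas phase. Going from B3LYP-D3(BJ)/def2-SVP to M06-2X/def2-TZVP//B3LYP-D3(BJ)/def2-SVP, in electronic energy in the gas phase, raises the barrier, counted from the reactant at its lowest located minimum, by 3.0 kcal/mol.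

One last single point uses another method again. It comes to a barrier of 19.2 kcal/mol in electronic energy above the reactant at its lowest located minimum at ωB97M-V/def2-TZVP//B3LYP-D3(BJ)/def2-SVP in the gas phase, and its two ends give a -46.0 kcal/mol reaction energy in electronic energy between the reactant and the product, each at its lowest located minimum at ωB97M-V/def2-TZVP//B3LYP-D3(BJ)/def2-SVP in the gas phase. Going from B3LYP-D3(BJ)/def2-SVP to ωB97M-V/def2-TZVP//B3LYP-D3(BJ)/def2-SVP, in electronic energy in the gas phase, raises the barrier, counted from the reactant at its lowest located minimum, by 4.0 kcal/mol.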